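`C=C/[CH:7]=[N+:1](/C)[O-:2].C[N:4]=[CH2:3]`

Start with the ring in which the bonds change: five reacting atoms, C7, N1, O2, C3 and N4. Keep them in front of you while you read the reaction as drawn: `C=C/[CH:7]=[N+:1](/C)[O-:2].C[N:4]=[CH2:3]>>C=C[C@H:7]1[N:1](C)[O:2][CH2:3][N:4]1C`. The step drawn here, read from left to right, is a 1,3-dipolar cycloaddition of a nitrone to an imine.

On the left stands the nitrone `C=C/[CH:7]=[N+:1](/C)[O-:2]`. Read its atoms with me: N1 carries a formal positive charge and a methyl group, O2 carries a formal negative charge, and C7 carries a vinyl group and is double-bonded to N1. Beside it stands the imine `C[N:4]=[CH2:3]`, with a methyl group on N4, a methylene end at C3, and a double bond between those two atoms. Now go to the right-hand side, `C=C[C@@H:7]1[N:4](C)[CH2:3][O:2][N:1]1C`, and walk round the ring: from C7 to N1, from N1 to O2, from O2 to C3, from C3 to N4, and from N4 back to C7. Two bonds form, C7-N4 and O2-C3. C7-N1 drops to a single bond, and N4-C3 drops to a single bond as well. The formal charges on N1 and O2 are gone from the drawing, and the vinyl group on C7 stands there unchanged. In the calculation, the transition state of this step is endo, with methyl as the reference group.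

As you follow the path, keep one thing in mind: energies are given in electronic energy at B3LYP-D3(BJ)/def2-SVP in the gas phase, unless something else is named, and a barrier is counted from the complex of the two partners. Likewise, charges are IAO charges and bond orders are Wiberg bond orders in the IAO basis.

Now look at the pair C7 and N4 and the pair O2 and C3. 24% into the stretch of the path in which the bonds change, the electronic energy at B3LYP-D3(BJ)/def2-SVP in the gas phase stands at 11.0 kcal/mol above the complex of the two partners; C7-N4 is 2.28 Å long (bond order 0.14), O2-C3 is 2.27 Å long (0.17).

Where does the transition state lie? The transition state lies at 50% of the stretch of the path in which the bonds change.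

How high does it stand? The calculation gives a 17.8 kcal/mol barrier in electronic energy above the complex of the two partners at B3LYP-D3(BJ)/def2-SVP in the gas phase. Beside that stands an 18.4 kcal/mol barrier in electronic energy above the complex of the two partners at ωB97M-V/def2-TZVP//B3LYP-D3(BJ)/def2-SVP in the gas phase.

How far have the two forming bonds come there? The two forming bonds have made 43% of their change in bond order at the transition state, on average: by that measure (under 40% early, over 60% late) it is central; where it lies on the way, in per cent of the stretch, is another measure. The path has a single stage.

Go on along the path and look at C7-N4 and O2-C3 once more. 98% into the stretch of the path in which the bonds change, the electronic energy at B3LYP-D3(BJ)/def2-SVP in the gas phase stands at 3.3 kcal/mol below the complex of the two partners; C7-N4 is 1.48 Å long (bond order 0.95), O2-C3 is 1.53 Å long (0.86). The point at 98% of that stretch is not the path's end: its energy stands 5.3 kcal/mol above the minimum at the product end of the path. For the step as a whole, the calculation has a reaction energy of -8.6 kcal/mol in electronic energy between the minima at the two ends of the path at B3LYP-D3(BJ)/def2-SVP in the gas phase.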